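Notes to self on this step, as drawn: `Br[C:3]#[N+:8][O-:5].CN(C)C(=O)[C:9](C)=[CH2:7]>>CN(C)C(=O)[C@@:9]1(C)[O:5][N:8]=[C:3](Br)[CH2:7]1`.

The forecaster's first thought on seeing the structures was that C9 should be the difficult end of the alkene to reach, since it would have the methyl group and the amide group on it. As drawn, from left to right, this step is a 1,3-dipolar cycloaddition of a nitrile oxide to an alkene. Partner A is `[O-:5][N+:8]#[C:3]Br`, which bears C3, O5 and N8, and partner B is `[CH2:7]=[C:9](C)C(=O)N(C)C`, which bears C7 and C9.

Reading the drawing: in partner A, N8 sits between C3 and O5, and C3 carries the bromine. In partner B, C7 is the methylene end, and C9 carries the methyl group and the dimethylamide group. Two bonds form, C3-C7 and O5-C9, while C3-N8 drops from a triple to a double bond and C7-C9 drops to a single bond. The product ring has five atoms: O5, N8, C3, C7 and C9. C9 ends up quaternary in that ring, bonded to O5 and C7 and still holding its two groups.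

Back to the forecast, since these notes are meant to keep its reasoning apart from the results. The forecaster reasoned that C3-C7 would still be short of formed at the transition state and that O5-C9 would be substantially longer than that. Two new sigma bonds and a stable ring should make the step strongly exothermic. The forecaster concluded that the transition state should therefore be early, with long forming bonds. The forecaster reasoned that a twisted tertiary amide would activate the alkene only moderately and that the approach to C9 would cost energy; it judged that these two should fix the barrier above the complex of the partners.

Now the calculation, geometry to begin with. The path runs in one stage. The saddle point has a single imaginary frequency of 356i cm-1. C3-C7 makes up 75% of the stretching of the two forming bonds in the imaginary mode, and O5-C9 makes up 25% of the stretching of the two forming bonds in the imaginary mode.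

Take the carbon-carbon contact: the optimised saddle point has a C3-C7 distance of 2.24 Å at the transition state. The forecast of 2.18 Å for C3-C7 turned out 0.06 Å too short, which counts as a hit.

The oxygen side of the ring shows an O5-C9 distance of 2.60 Å. The forecast of 2.48 Å for O5-C9 turned out 0.12 Å too short, which counts as a hit.

For comparison, the closed ring has a C3-C7 distance of 1.50 Å at the product end of the path and an O5-C9 distance of 1.46 Å.

Distances alone leave open how far the electrons have moved, so bond orders come next. By bond order is meant the Wiberg bond order in the IAO basis, by charge the IAO charge, at B3LYP-D3(BJ)/def2-SVP. The forming pair stands at C3-C7 with a bond order of 0.26 at the transition state and O5-C9 with a bond order of 0.13. Of the bonds already present in the partners, the computed structure has C3-N8 with a bond order of 2.09, C7-C9 with a bond order of 1.65 and O5-N8 with a bond order of 1.42. C3-C7 has made 26% of its change in bond order, and O5-C9 has made 15% of its change in bond order. The two forming bonds have made 20% of their change in bond order on average. On the position of the saddle point along the path, the blind forecast that the transition state would be early holds: the transition state is early.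

Energies last. The level is M06-2X/def2-TZVP//B3LYP-D3(BJ)/def2-SVP in the gas phase, the energies are given in electronic energy and a barrier is counted from the complex of the two partners, unless something else is named. The whole step comes to a reaction energy of -53.8 kcal/mol at M06-2X/def2-TZVP//B3LYP-D3(BJ)/def2-SVP in the gas phase, in electronic energy, between the minima at the two ends of the path.

Getting each partner into shape has its own price. The electronic distortion energy of partner A at B3LYP-D3(BJ)/def2-SVP in the gas phase, 11.9 kcal/mol, is larger than that of partner B, 6.6 kcal/mol. The 11.9 kcal/mol of electronic energy to distort partner A, the 6.6 kcal/mol of electronic energy to distort partner B and the electronic interaction energy of -13.3 kcal/mol between them add up to the barrier of 5.2 kcal/mol in electronic energy above the separated molecules at B3LYP-D3(BJ)/def2-SVP in the gas phase.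

The climb itself comes out as a barrier of 14.4 kcal/mol at M06-2X/def2-TZVP//B3LYP-D3(BJ)/def2-SVP in the gas phase, in electronic energy, above the complex of the two partners. The blind forecast of 14.5 kcal/mol for the barrier in electronic energy above the complex of the two partners at M06-2X/def2-TZVP//B3LYP-D3(BJ)/def2-SVP in the gas phase turned out 0.1 kcal/mol too high, which counts as a hit.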